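In the reaction `COc1ccc([C:2]2=[CH:8][C:7](=O)[C@H:5]2C#N)cc1>>COc1ccc(/[C:2]([CH:8]=[C:7]=O)=[CH:5]/C#N)cc1`, a para-methoxyphenyl group sits on the alkene carbon C2 of a four-membered ring, and a cyano group sits on C5, the ring carbon next to both C2 and the carbonyl carbon C7. The step drawn here, read from left to right, is an electrocyclic ring opening of a cyclobutenone to a vinylketene.

The ring of the reactant runs C2, C8, C7, C5 and back to C2, and all four of its atoms are carbon. C2 is joined to C8 by a double bond; besides its ring bonds it carries the aryl group and no hydrogen. C8 bears one hydrogen and has a single bond to C7. C7 carries the carbonyl oxygen, also by a double bond, and has a single bond to C5. C5 bears one hydrogen and the cyano group, has a single bond to C2, and is the one stereocentre of the molecule. The methoxy group stands para to C2 on the benzene ring, and neither that ring nor the cyano group takes part in the bond changes as drawn.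

All four ring bonds change. C7-C5 breaks, which leaves C5 and C7 unconnected. C7-C8 rises to a double bond. C2-C5 rises to a double bond. C8-C2 drops to a single bond. The product `COc1ccc(/[C:2]([CH:8]=[C:7]=O)=[CH:5]/C#N)cc1` has no four-membered ring and has two new double bonds: C7 now bears the oxygen and C8 through a double bond to each, as a ketene unit, and C5, no longer a stereocentre, is an alkene carbon with its hydrogen and its cyano group. The aryl and cyano groups stand on opposite sides of the C2-C5 double bond as drawn.

B3LYP-D3(BJ)/def2-SVP, gas phase, for energies, geometries and harmonic frequencies alike; in this class one molecule passes through the saddle point, and both barriers count from the minimum at the reactant end of the path. Added here is the change in zero-point energy, the energy that a molecule's vibrations keep even at absolute zero. This reaction's barrier: 21.0 kcal/mol in electronic energy, 19.5 kcal/mol with zero-point energy; the correction is -1.5 kcal/mol. Over 96 counted reactions of the class: a median of -1.6 kcal/mol, -1.8 kcal/mol to -1.4 kcal/mol for four in five. Among these reactions a correction of -1.6 kcal/mol brought the electronic barrier to the one with zero-point energy, within a margin of 0.2 kcal/mol, in at least four cases in five. For this reaction the median correction gives 19.4 kcal/mol, the computed barrier 19.5 kcal/mol: a gap of 0.1 kcal/mol, inside the margin.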